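Bonds to make and break, by atom label, in this step: `CC(C)(C)[C:7]([C:2](C)=[CH2:6])=[N+:4]=[N-:3]>>CC(C)(C)[C:7]1=[C:2](C)[CH2:6][N:3]=[N:4]1`. The step drawn here, read from left to right, is a 1,5-electrocyclisation of a vinyldiazo compound to a 3H-pyrazole. Made: C6-N3, the one new bond. Broken: none, as drawn; the other drawn changes are in bond order, between atoms that stay joined. The molecule on the left is an open chain. C7 carries the tert-butyl group, is joined to C2, and has a double bond to N4, which in turn has a double bond to the terminal N3. N4 bears a formal positive charge and N3 a formal negative one, and N3 carries no other substituent. C2 carries a methyl group and has a double bond to C6, a methylene end with two hydrogens. In the product, C6-N3 closes a five-membered ring made of C7, C2, C6, N3 and N4. C2-C7 rises to a double bond. C6-C2 drops to a single bond, and C7-N4 drops to a single bond. The product carries no formal charges. Every barrier is taken from the reactant at its lowest located minimum; every barrier here is an electronic energy at B3LYP-D3(BJ)/def2-SVP; a solvent model enters by single points alone, on the geometries optimised in the gas phase. From a conductor-like polarizable continuum model of acetonitrile to the SMD (solvation model based on density) continuum model of acetonitrile this step's barrier goes from 22.0 kcal/mol to 21.5 kcal/mol, and the shift is -0.5 kcal/mol. Taking the 97 counted steps of the class together, the shifts centre on a median of -0.6 kcal/mol, with eight of ten inside -0.7 kcal/mol to -0.3 kcal/mol; this step belongs to those counted and lies within that span. Should a further step of the class come up, to get the barrier in the SMD model of acetonitrile, take 0.6 kcal/mol off the one in the conductor-like model of acetonitrile, the margin being 0.3 kcal/mol, the span's greatest distance from the median; that margin is on the change of model alone. For the step at hand, 22.0 kcal/mol less 0.6 kcal/mol gives 21.4 kcal/mol; the barrier computed in the SMD model of acetonitrile is 21.5 kcal/mol, a distance of 0.1 kcal/mol, inside the margin; with nothing taken off the gap would be 0.5 kcal/mol.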